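`C=CC[N+:5](=[CH2:6])[O-:9].C[C:2]#[C:4]C=O`

Let us start with the ring of five reacting atoms: C6, N5 and O9 from `C=CC[N+:5](=[CH2:6])[O-:9]`, C2 and C4 from `C[C:2]#[C:4]C=O`. In the drawn structures C6-C4 forms and O9-C2 forms, and these two new bonds close the ring of `C=CC[N:5]1[CH2:6][C:4](C=O)=[C:2](C)[O:9]1`. C6-N5 drops to a single bond. C4-C2, drawn triple in the alkyne, becomes the double bond of the product ring. The formal charges on N5 and O9 are gone in the product. The aldehyde group stays on C4, the methyl group on C2, the allyl group on N5.

There is one saddle point, then, and we want its height. But which height? How does the answer depend on the kind of energy we quote, and on the method that evaluates the same geometries?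

We fix a convention before anything else: what follows is electronic energy at ωB97M-V/def2-TZVP on geometries from B3LYP-D3(BJ)/def2-SVP in the gas phase wherever nothing else is named, with each barrier counted from the separated molecules. With that settled, we write down a barrier in electronic energy above the separated molecules at ωB97M-V/def2-TZVP//B3LYP-D3(BJ)/def2-SVP in the gas phase that comes to 6.8 kcal/mol.

Now we walk through the kinds of energy. Zero-point energy is the vibrational energy that a molecule keeps even in its lowest vibrational state. Including it, we have a barrier in electronic energy with zero-point energy above the separated molecules at ωB97M-V/def2-TZVP//B3LYP-D3(BJ)/def2-SVP in the gas phase that comes to 8.5 kcal/mol. The next kind on the board is a barrier in enthalpy above the separated molecules at ωB97M-V/def2-TZVP//B3LYP-D3(BJ)/def2-SVP in the gas phase that comes to 7.7 kcal/mol. What does free energy do to a step that joins two molecules? On the thermal corrections alone, going from electronic energy to free energy (harmonic, 1 atm) at B3LYP-D3(BJ)/def2-SVP in the gas phase raises the barrier, counted from the separated molecules, by 15.4 kcal/mol. For the saddle point itself the calculation finds a barrier in free energy (harmonic, 1 atm) above the separated molecules at ωB97M-V/def2-TZVP//B3LYP-D3(BJ)/def2-SVP in the gas phase that comes to 22.2 kcal/mol. Treating the low modes differently, we get a barrier in free energy (low modes after Grimme, 1 atm) above the separated molecules at ωB97M-V/def2-TZVP//B3LYP-D3(BJ)/def2-SVP in the gas phase that comes to 22.1 kcal/mol. Changing the standard state as well, we arrive at a barrier in free energy (low modes after Grimme, 1 M) above the separated molecules at ωB97M-V/def2-TZVP//B3LYP-D3(BJ)/def2-SVP in the gas phase that comes to 20.2 kcal/mol.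

Next we hold the geometries and swap the method. Side by side, keeping the structures of the saddle point and of the minima on both sides as B3LYP-D3(BJ)/def2-SVP gave them, the barrier in electronic energy above the separated molecules in the gas phase is 1.6 kcal/mol at B3LYP-D3(BJ)/def2-SVP, 5.9 kcal/mol at M06-2X/6-311+G(d,p), 7.6 kcal/mol at M06-2X/def2-TZVP, 9.3 kcal/mol at ωB97X-D/def2-TZVP and 6.8 kcal/mol at ωB97M-V/def2-TZVP. Against the level of the geometry, in electronic energy in the gas phase, the change from B3LYP-D3(BJ)/def2-SVP to M06-2X/6-311+G(d,p)//B3LYP-D3(BJ)/def2-SVP raises the barrier, counted from the separated molecules, by 4.3 kcal/mol. Likewise, in electronic energy in the gas phase, the change from B3LYP-D3(BJ)/def2-SVP to M06-2X/def2-TZVP//B3LYP-D3(BJ)/def2-SVP raises the barrier, counted from the separated molecules, by 6.0 kcal/mol. And for the third functional, in electronic energy in the gas phase, the change from B3LYP-D3(BJ)/def2-SVP to ωB97X-D/def2-TZVP//B3LYP-D3(BJ)/def2-SVP raises the barrier, counted from the separated molecules, by 7.7 kcal/mol.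

Last come the media, each as a continuum around the same structures. For toluene, going from the gas phase to a conductor-like polarizable continuum model of toluene at B3LYP-D3(BJ)/def2-SVP, in electronic energy, raises the barrier, counted from the separated molecules, by 1.8 kcal/mol. With the other model of that solvent, going from the gas phase to the SMD (solvation model based on density) continuum model of toluene at B3LYP-D3(BJ)/def2-SVP, in electronic energy, raises the barrier, counted from the separated molecules, by 2.3 kcal/mol. Turning to acetonitrile, going from the gas phase to a conductor-like polarizable continuum model of acetonitrile at B3LYP-D3(BJ)/def2-SVP, in electronic energy, raises the barrier, counted from the separated molecules, by 3.5 kcal/mol. And finally, going from the gas phase to the SMD (solvation model based on density) continuum model of acetonitrile at B3LYP-D3(BJ)/def2-SVP, in electronic energy, raises the barrier, counted from the separated molecules, by 3.1 kcal/mol.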